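Exam question: follow the step `C=C/C=[C:9](\[NH2+:2]c1ccc(C#N)cc1)[O-:3].[OH2:6]>>C=C/C=[C:9](\[NH:2]c1ccc(C#N)cc1)[OH:3].[OH2:6]` from the reactant end to the product end, and state where its transition state lies, how high it stands and how its bonds change against one another.

Two bonds have to form, H2-O6 and O3-H6, and two have to break, H2-N2 and O6-H6. As drawn, from left to right, this step is a proton transfer step of an addition of a nitrogen nucleophile to a heterocumulene (the proton moves in the zwitterion over one relay molecule). The reactant `C=C/C=[C:9](/[O-:3])[NH2+:2]c1ccc(C#N)cc1` carries its two formal charges on the atoms bonded to C9: the positive one on N2 and the negative one on O3. N2 holds H2 and the ring with the cyano group, and C9 stands at the end of a chain of four carbons with two double bonds. The partner `[OH2:6]` is a single water molecule, with O6 as its oxygen and H6 as one of its hydrogens. The product `C=C/C=[C:9](/[OH:3])[NH:2]c1ccc(C#N)cc1` has no formal charge, and O3 bears the former H6 there. The water molecule `[OH2:6]` on the product side holds the former H2 on O6. O6 thus takes up H2 and gives up H6 in the same step.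

The structures leave open how the path runs, so the calculation comes in. The level is B3LYP-D3(BJ)/ma-def2-SVP (with p functions on hydrogen) in a conductor-like polarizable continuum model of water and the energies are given in electronic energy, unless something else is named; a barrier is counted from the complex of the two partners; the geometries were optimised in that medium too. The bond orders are of Wiberg's kind, in the IAO basis and the charges are IAO charges.

Where on the path does the transition state lie? The transition state comes at 39% of the stretch of the path in which the bonds change. The four forming and breaking bonds have made 39% of their change in bond order at the transition state, on average: by that measure (under 40% early, over 60% late) it is early; where it lies on the way, in per cent of the stretch, is another measure. The atoms to look at there are H2, between N2 and O6, and H6, between O6 and O3. 39% into the stretch of the path in which the bonds change, the electronic energy at B3LYP-D3(BJ)/ma-def2-SVP (with p functions on hydrogen) in a conductor-like polarizable continuum model of water stands at 6.4 kcal/mol above the complex of the two partners; H2-O6 is 1.21 Å long (bond order 0.44), O3-H6 is 1.37 Å long (0.31), H2-N2 is 1.31 Å long (0.43), O6-H6 is 1.10 Å long (0.55).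

How high does that transition state stand? The step has a barrier in electronic energy above the complex of the two partners at B3LYP-D3(BJ)/ma-def2-SVP (with p functions on hydrogen) in a conductor-like polarizable continuum model of water that comes to 6.4 kcal/mol. Beside it stands a barrier in electronic energy above the complex of the two partners at ωB97M-V/def2-TZVP//B3LYP-D3(BJ)/ma-def2-SVP (with p functions on hydrogen) in a conductor-like polarizable continuum model of water that comes to 7.7 kcal/mol.

Do the two bonds at H6 change one after the other or together? Along the path O3-H6 and O6-H6 change together. At the transition state, O3-H6 and O6-H6 are about equally far along. In numbers, O3-H6 reaches half of its change at 46% of the stretch of the path in which the bonds change, and O6-H6 reaches half of its change at 46% of that stretch.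

And how do the two bonds at H2, H2-O6 and H2-N2, stand against each other at the transition state? At the transition state, H2-O6 and H2-N2 are about equally far along. Along the path, H2-O6 reaches half of its change at 41% of the stretch of the path in which the bonds change, and H2-N2 reaches half of its change at 41% of that stretch. The path has a single stage.

Next, the bonds to read are H2-N2 and O6-H6. 94% into the stretch of the path in which the bonds change, the electronic energy at B3LYP-D3(BJ)/ma-def2-SVP (with p functions on hydrogen) in a conductor-like polarizable continuum model of water stands at 9.9 kcal/mol below the complex of the two partners; H2-O6 is 0.98 Å long (bond order 0.78), O3-H6 is 1.00 Å long (0.71), H2-N2 is 1.90 Å long (0.08), O6-H6 is 1.65 Å long (0.15). The point at 94% of that stretch is not the path's end: its energy stands 5.0 kcal/mol above the minimum at the product end of the path. For the step as a whole, the calculation gives a reaction energy in electronic energy between the minima at the two ends of the path at B3LYP-D3(BJ)/ma-def2-SVP (with p functions on hydrogen) in a conductor-like polarizable continuum model of water that comes to -14.9 kcal/mol.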